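Let us take this case from the side of somebody who has no numbers. What could the forecaster see? Only the drawn reaction, `C[C@H]1N[C@H]1[C@@H:3]1N[CH2:6]1>>C[C@H]1N[C@H]1[C:3]1=[CH:6]N1.[H][H]`, the list of bonds that change, and the method to be used. What could it not see? Any energy, any length, any bond order of the calculation.

Look at the structures yourself. The reactant `C[C@H]1N[C@H]1[C@H:3]1[CH2:6]N1` holds two three-membered rings, each with one nitrogen, joined by a single bond. C3 and C6 are neighbours in one of these rings, and each carries a hydrogen that leaves. C3-H3 breaks, C6-H6 breaks, and H3-H6 forms, so that dihydrogen departs and the ring keeps a double bond between its two carbons. The four reacting atoms make up a ring of four at the transition state.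

How did the forecaster go on from there? The forecaster reasoned that no acid, base, metal or radical helps, so that the two hydrogens would have to meet in a tight four-centre arrangement. It reasoned that such an elimination should be costly, since the new bond between the hydrogens would have to form while both bonds from carbon to hydrogen are largely gone. The forecaster judged the product ring to be an unfavourable one, and it expected a strongly endothermic step for that reason. From that the forecaster inferred a transition state lying toward the product side. It therefore expected C6-H6 to be well stretched there, and it expected H3-H6 to stand close to the distance in free dihydrogen.

Now to the calculation, geometry first. The saddle point it gives has 0.94 Å for H3-H6 and 2.04 Å for C3-H3 and 1.53 Å for C6-H6 at the transition state. For reference, the starting structure shows C6-H6 at 1.10 Å at the reactant end of the path, and the released dihydrogen shows H3-H6 at 0.76 Å at the product end of the path.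

How far have the bonds changed? A word on definitions: the charges are IAO charges and the bond orders are of Wiberg's kind, in the IAO basis, at B3LYP-D3(BJ)/def2-SVP. With these, on average the three forming and breaking bonds stand at 67% of their change in bond order at the transition state.

And how high is the climb? The convention comes before the number: unless something else is named, an energy here is an electronic energy at ωB97M-V/def2-TZVP on geometries from B3LYP-D3(BJ)/def2-SVP in the gas phase, and a barrier is counted from the minimum at the reactant end of the path. The calculation gives a barrier of 129.5 kcal/mol in electronic energy above the minimum at the reactant end of the path at ωB97M-V/def2-TZVP//B3LYP-D3(BJ)/def2-SVP in the gas phase.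

Now the verdicts, one by one. On the barrier: the blind forecast of 118.0 kcal/mol for the barrier in electronic energy above the minimum at the reactant end of the path at ωB97M-V/def2-TZVP//B3LYP-D3(BJ)/def2-SVP in the gas phase came out 11.5 kcal/mol too low. On the place of the transition state: the blind forecast that the transition state would be late holds: this is a late transition state. On the new bond between the hydrogens: the blind forecast of 1.05 Å for H3-H6 at the transition state came out 0.11 Å too long, which counts as a hit. On the bond from C6 to its hydrogen: the forecast of 1.45 Å for C6-H6 came out 0.08 Å too short, which counts as a hit.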